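`C[C:5]#[N+:6][O-:3].FC(F)(F)[N:7]=[CH2:1]>>C[C:5]1=[N:6][O:3][CH2:1][N:7]1C(F)(F)F`

`[CH:5]#[N+:6][O-:3].FC(F)(F)[N:7]=[CH2:1]>>FC(F)(F)[N:7]1[CH:5]=[N:6][O:3][CH2:1]1`

As drawn, from left to right, either reaction is a 1,3-dipolar cycloaddition of a nitrile oxide to an imine.

Both reactions share one imine and one set of reacting atoms. The imine has a methylene end, C1, doubly bonded to N7, and N7 carries a trifluoromethyl group. The partner of the imine, in the methyl member and in the hydrogen member alike, is a nitrile oxide: a chain of three atoms in which C5 is triply bonded to N6 and N6 is singly bonded to O3, with a formal positive charge on N6 and a formal negative charge on O3. Two bonds form: C5-N7 joins the carbon end of the nitrile oxide to the imine nitrogen, and O3-C1 joins its oxygen end to the methylene carbon. No bond breaks as drawn. N7-C1 drops to a single bond, and C5-N6 drops to a double bond. The one group that is changed stands on C5: a methyl group in the methyl member, a hydrogen atom in the hydrogen member. C5 is itself a reacting atom, the one that gains the new bond to N7. Each product is a neutral ring of five atoms, running C5, N6, O3, C1, N7 and back to C5, and the trifluoromethyl group stays on N7, now a ring atom.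

The barriers are told at B3LYP-D3(BJ)/def2-SVP, in the gas phase, all of them; both kinds of energy rest on the geometries computed at B3LYP-D3(BJ)/def2-SVP, and the harmonic frequencies are computed there too; both members' barriers are counted from the separated molecules; gaps of 1.0 kcal/mol or less are left uncalled; for the free energies every molecule counts as an ideal gas at 1 atm and 298.15 K; two freely moving molecules have become one body at the saddle point, which trades translation and rotation for vibration, and the free energy counts this trade where the electronic energy does not.

The methyl member's barrier stands at 5.0 kcal/mol and the hydrogen member's at 8.7 kcal/mol in electronic energy: the two lie 3.7 kcal/mol apart, and the methyl member has the lower barrier.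

In free energy the barrier is 17.6 kcal/mol for the methyl member and 21.1 kcal/mol for the hydrogen member; between the two lies a gap of 3.5 kcal/mol, the methyl member being the lower.

Between electronic energy and free energy the two barriers move by +12.6 kcal/mol (the methyl member) and +12.4 kcal/mol (the hydrogen member); the gap, the hydrogen member's barrier less the methyl member's, goes from +3.7 kcal/mol to +3.5 kcal/mol: a move of 0.2 kcal/mol.

Among 70 counted pairs that 61 reactions of the class form, a single barrier moves by a median of 13.1 kcal/mol, the gap of a pair by a median of 0.8 kcal/mol, signs left aside; eight of ten gaps keep within 1.5 kcal/mol; counted over the 59 pairs whose gap is called in electronic energy: the same order in free energy in 46, the other order in none, too close to call in 13; the count holds this pair too.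

When a further pair of the class is taken up, the gap in electronic energy stands for the gap in free energy, give or take 1.5 kcal/mol in eight cases of ten; the barriers themselves move at least twice as far: 13.1 kcal/mol in the median against 0.8 kcal/mol; none of these numbers says how accurate the harmonic treatment is.

Here the gap moves by 0.2 kcal/mol and so lies within the 1.5 kcal/mol that eight of ten keep; the order of the two holds, with the methyl member the lower in electronic energy as in free energy.

How often such an estimate holds was counted on some computed cases of the class; for further cases it may hold less often.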